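Here is the step on the board: `CC(=O)[C:4]#[N+:6][S-:5].CN(C)C(=O)[C:7]#[N:3]>>CC(=O)[c:4]1[n:6][s:5][c:7](C(=O)N(C)C)[n:3]1`. What sits on the reacting atoms? Start with the left-hand molecule, `CC(=O)[C:4]#[N+:6][S-:5]`. Its carbon C4 bears an acetyl group, so the carbonyl carbon of that group is a direct neighbour of C4. C4 is triple-bonded to N6, and N6 carries a formal plus charge. S5 stands at the end of the chain, bonded to N6 alone, with a formal minus charge and with no substituent. Now turn to the partner, `CN(C)C(=O)[C:7]#[N:3]`. Its carbon C7 bears a dimethylamide group: the carbonyl carbon is attached to C7, and the amide nitrogen next to that carbonyl holds two methyl groups. C7 is triple-bonded to N3, and N3 is a bare terminal nitrogen with nothing else on it.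

The step drawn here, read from left to right, is a 1,3-dipolar cycloaddition of a nitrile sulfide to a nitrile.

What changes, then, and between which atoms? Two bonds form. One is C4-N3: you join the carbon that bears the acetyl group to the bare nitrogen of the partner. The other is S5-C7: you join the terminal sulfur to the carbon that bears the dimethylamide group. Does anything break? No bond is lost outright. C4-N6 and N3-C7 both stay in place, each drawn as a triple bond on the left and as a ring bond on the right, and the bond order of each goes down along the step. The nitrogen-sulfur bond stays in place too.

And what do you get on the right? The product `CC(=O)[c:4]1[n:6][s:5][c:7](C(=O)N(C)C)[n:3]1` has a five-membered ring. Walk round it and you meet C4, N6, S5, C7, N3, and then C4 again. Where are the groups now? The acetyl group is still on C4, the dimethylamide group is still on C7, and N3, N6 and S5 carry no group at all. The two formal charges drawn on N6 and S5 on the left are absent from the product as drawn.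

Counted from the complex of the two partners, the energies are electronic, at B3LYP-D3(BJ)/def2-SVP in the gas phase; how far a bond has come is measured by the share made of its change in Wiberg bond order from end to end of the path. 11.6 kcal/mol up to the saddle point, -45.6 kcal/mol from end to end of the path. The saddle point has C4-N3 at 2.31 Å (bond order 0.19) and S5-C7 at 2.45 Å (bond order 0.30). The 55 steps of its class, computed alike, have a median of 20% for how far the two forming bonds have come at the saddle point, and eight of ten lie between 17% and 22%; here it is 20% on the mean: this step lies inside that span. Cut in two at their median reaction energy, -51.7 kcal/mol, these steps part so: the more downhill half has its saddle points at a median of 18%, the other half at 21%: in this class the bonds have come less far at the saddle points of the more downhill steps; this step is of the less downhill half. Beside two other classes computed alike, from the most downhill on, each with its median reaction energy and the median of how far the bonds have come at its saddle points: this step's class, 55 steps: -51.7 kcal/mol, 20%; a transfer of two hydrogens from an amine borane to an imine, 54 steps: -19.8 kcal/mol, 38%; a [3,3]-sigmatropic shift of an allylic azide (Winstein rearrangement), 47 steps: +3.7 kcal/mol, 53%. Eight of ten or more of the steps of this step's class keep within 3 points of its median; allow for as much on a next step of the class; less far the more downhill that next step is.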